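Can you take me through this step, from the two starting molecules to the ring at the other end: `[CH:1]#[N+:5][CH2-:4].CCO[C:6]1=[CH:3]CCCC1>>CCO[C@:6]12CCCC[C@H:3]1[CH:1]=[N:5][CH2:4]2`?

Gladly, and we will go slowly. At the reactant end of the path stand two molecules, and it pays to read each one atom by atom. One partner is `[CH:1]#[N+:5][CH2-:4]`. Its chain has three heavy atoms: C1 carries one hydrogen and is triple-bonded to N5, N5 bears the formal positive charge, and C4, a methylene end, bears the formal negative charge. The other partner is `CCO[C:6]1=[CH:3]CCCC1`. That molecule is a six-membered carbon ring with an ethoxy group on it. The ethoxy group stands on C6, and C6 is double-bonded to C3, which carries one hydrogen. So C1 and C4 are the two ends of the chain, and C3 and C6 are the two carbons of the double bond.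

Now read the other side, `CCO[C@:6]12CCCC[C@H:3]1[CH:1]=[N:5][CH2:4]2`. Two bonds form, C1-C3 and C4-C6. C3-C6 drops to a single bond, and C1 is drawn double-bonded to N5. A new ring closes through C1, N5, C4, C6 and C3, and it shares C3-C6 with the old carbon ring. The ethoxy group stays on C6, and C3 keeps its hydrogen. As drawn, from left to right, this step is a 1,3-dipolar cycloaddition of a nitrile ylide to an alkene.

Two conventions apply to every number from here on. Unless something else is named, barriers are counted from the complex of the two partners and given in electronic energy, in the gas phase, at B3LYP-D3(BJ)/def2-SVP. By bond order is meant the Wiberg bond order in the IAO basis, by charge the IAO charge. The path has a single stage.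

Take the two pairs of carbons in the new bonds, C1 with C3 and C4 with C6. How far apart do they stand, and at what energy? 2% of the way along the stretch of the path in which the bonds change, the electronic energy at B3LYP-D3(BJ)/def2-SVP in the gas phase lies 14.3 kcal/mol above the complex of the two partners; C1-C3 measures 2.71 Å (bond order 0.06), C4-C6 measures 2.67 Å (0.05).

Next comes the summit of the path. Where does the transition state lie? The transition state is reached at 32% of the stretch of the path in which the bonds change. What do C1-C3 and C4-C6 show there? 32% of the way along the stretch of the path in which the bonds change, the electronic energy at B3LYP-D3(BJ)/def2-SVP in the gas phase lies 21.5 kcal/mol above the complex of the two partners; C1-C3 measures 2.42 Å (bond order 0.26), C4-C6 measures 2.35 Å (0.27). How high is that summit? The calculation gives a barrier of 21.5 kcal/mol in electronic energy above the complex of the two partners at B3LYP-D3(BJ)/def2-SVP in the gas phase. Beside it stands a barrier of 23.1 kcal/mol in electronic energy above the complex of the two partners at ωB97M-V/def2-TZVP//B3LYP-D3(BJ)/def2-SVP in the gas phase. Is this transition state early or late? Early or late is judged here by the bond orders: on average the two forming bonds have come 28% of their way at the transition state (early under 40%, late over 60%), which makes it early; the place on the way, in per cent of the stretch, is a second measure.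

Turn once more to C1-C3 and C4-C6: 98% of the way along the stretch of the path in which the bonds change, the electronic energy at B3LYP-D3(BJ)/def2-SVP in the gas phase lies 39.7 kcal/mol below the complex of the two partners; C1-C3 measures 1.69 Å (bond order 0.93), C4-C6 measures 1.68 Å (0.91). The path goes on beyond the point at 98% of that stretch: the energy there is still 13.4 kcal/mol above the minimum at the product end of the path. Overall the calculation finds a reaction energy that comes to -53.1 kcal/mol in electronic energy between the minima at the two ends of the path at B3LYP-D3(BJ)/def2-SVP in the gas phase. B3LYP-D3(BJ)/def2-SVP puts this step's reaction energy too high: on the same geometries ωB97M-V/def2-TZVP gives -61.9 kcal/mol.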